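Which groups sit on or next to the reacting atoms in this step? The reaction as drawn is `FC(F)(F)[C:1]1=[C:7](c2ccccc2)[CH2:8][N:2]=[N:6][CH2:5]1>>FC(F)(F)[C:1]([C:7](c1ccccc1)=[CH2:8])=[CH2:5].[N:2]#[N:6]`. As drawn, from left to right, this step is a retro-Diels-Alder loss of dinitrogen from a 3,6-dihydropyridazine to a diene.

What does the reactant hold? It is a ring of six atoms, running C1, C7, C8, N2, N6, C5 and back to C1, with no formal charge on any atom. N2 and N6 are joined by a double bond, and so are C1 and C7.

What stands beside the two nitrogen atoms? N2 is bonded to C8 and N6 to C5, and both of these carbons are methylene carbons, each bearing two hydrogens. C8 is bonded to C7, which carries a phenyl group. C5 is bonded to C1, which carries a trifluoromethyl group.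

Which bonds break? Two do: C8-N2 and C5-N6, the two ring bonds between carbon and nitrogen.

What happens to the other ring bonds? C8-C7 rises to a double bond, and C1-C5 rises to a double bond. C7-C1 drops to a single bond. N6-N2 rises to a triple bond.

What comes out? Two molecules: the diene `[CH2:8]=[C:7]([C:1](=[CH2:5])C(F)(F)F)c1ccccc1`, in which C5 and C8 are now terminal methylene ends, and dinitrogen, `N#N`.

The two barriers told here count from the reactant at its lowest located minimum; in this class one molecule passes through the saddle point; all at B3LYP-D3(BJ)/def2-SVP in the gas phase, the geometries and harmonic frequencies too. At absolute zero the vibrations still hold energy, the zero-point energy; its change up to the saddle point corrects the electronic barrier. With zero-point energy the barrier of this step reads 9.0 kcal/mol, in electronic energy 10.9 kcal/mol: they differ by the correction, -1.9 kcal/mol. 337 steps of the class are counted: their median correction is -1.8 kcal/mol, and four of five run from -2.0 kcal/mol to -1.6 kcal/mol; this step's correction lies inside that range. On a further step of the class take 1.8 kcal/mol off the electronic barrier and keep a margin of 0.2 kcal/mol: that held in at least four of five counted steps. For this step the median correction gives 9.1 kcal/mol, the computed barrier 9.0 kcal/mol: a gap of 0.1 kcal/mol, inside the margin.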